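Which bonds have to be made and which broken in `COC(=O)[C@@H]1C[C@H:3]2[N:9]=[N:5][C@:4]1(C)[N:8]=[N:7]2>>COC(=O)[C@@H]1C[CH:3]=[N:9][N:5]=[C:4]1C.[N:7]#[N:8]`? Two bonds break, C4-N8 and N7-C3. No bond forms between atoms that were apart, so the remaining work is a matter of bond order. C4-N5 rises to a double bond, C3-N9 rises to a double bond, N9-N5 drops to a single bond, and N8-N7 rises to a triple bond.

Now look at what those labels stand for in the reactant, `COC(=O)[C@@H]1C[C@H:3]2[N:9]=[N:5][C@:4]1(C)[N:8]=[N:7]2`. What kind of skeleton do you have there? It is a cage with two bridgeheads, C3 and C4, and three bridges of two atoms each running between them. One bridge is the pair N9 and N5, joined by a double bond. The second is the pair N8 and N7, also joined by a double bond. The third is all carbon: a methylene group on the side of C3 and a carbon bearing the ester group on the side of C4. C3 carries one hydrogen, and C4 carries a methyl group.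

What happens when you cut C4-N8 and N7-C3? The pair N8 and N7 comes free as dinitrogen, `N#N`. And what stays behind? C3 and C4 each give up a bond to nitrogen, and the bridge of N9 and N5 takes up the difference: its double bond gives way to a single bond, with a new double bond on each outer side. The product `COC(=O)[C@@H]1C[CH:3]=[N:9][N:5]=[C:4]1C` is a ring of six atoms. Read around it and you pass C3, N9, N5 and C4, then the carbon with the ester group, then the methylene group.

How high is the saddle point between these two ends? Energies are electronic, at B3LYP-D3(BJ)/def2-SVP; the barrier is counted from the minimum at the reactant end of the path; each number in a solvent rests on single points at the gas-phase geometries and is set against the gas phase; 0.5 kcal/mol or less counts as about the same. Here the calculation finds a barrier of 9.3 kcal/mol in the gas phase. That path begins at the cage and ends at the ring and dinitrogen. For acetonitrile, the conductor-like model raises the barrier by 0.1 kcal/mol; SMD raises it by 0.4 kcal/mol: both count as about the same as in the gas phase. The ester group stands on the carbon next to C4 in the cage and in the ring. For toluene, the conductor-like model raises the barrier by 0.1 kcal/mol; SMD raises it by 0.2 kcal/mol: both count as about the same as in the gas phase. The methylene group stands next to C3 on both sides of the arrow. In the conductor-like model the barrier comes out about the same in acetonitrile and in toluene: 0.0 kcal/mol apart. The charges are IAO charges. The labelled atoms are the bridgeheads C3 and C4 and the nitrogens N5, N7, N8 and N9, and at them C4-N8 and N7-C3 break, C4-N5 and C3-N9 rise to double bonds, N8-N7 rises to a triple bond and N9-N5 drops to a single bond. Signs aside, the labelled atoms bear about as much charge at the transition state as at the reactant end of the path. In every 100 steps computed alike whose labelled atoms bear about as much charge, signs aside, at the transition state, acetonitrile in the conductor-like model lowers the barrier in 51, raises it in 16 and leaves it about the same in 33: this step belongs to the 33 with about the same barrier; in SMD acetonitrile leaves this step's barrier about the same.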